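How high is the barrier for this step at nickel, and what can a reader of the structure say before any energy comes into view? The answer starts from the step itself, with the metal alkyl on the left and the alkene hydride on the right: `[Ni:1]([Br:3])(<-[C:4]1N(C=CN1c1c(cc(C)cc1C)C)c1c(cc(cc1C)C)C)[CH2:5][CH2:6]c1cncc(OC(=O)c2ncsc2)c1>>[NiH:1]<-1([Br:3])(<-[CH:6](c2cc(cnc2)OC(=O)c2ncsc2)=[CH2:5]1)<-[C:4]1N(C=CN1c1c(C)cc(cc1C)C)c1c(cc(C)cc1C)C`

OrbMol v2 (a neural network potential) gave the coordinates and energies. Take the metal first. The ligands of Ni1 at the start include a dimesityl imidazolylidene carbene and bromide. Beside them Ni1 holds the alkyl chain through C5, and C6 carries H6 together with a pyridine ring. That six-membered ring bears, through an oxygen, an ester of a thiazole carboxylic acid, a five-membered ring with nitrogen and sulfur. The ester stays untouched in the step, as do the mesityl groups on the carbene.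

What happens here is the loss of a beta hydrogen from a nickel alkyl to the metal. Now the atoms that move. By the drawing, Ni1-H6 forms, and C6-H6 breaks; C6 joins Ni1 as part of the bound alkene.

The drawing leaves questions open. Does the metal already hold the hydrogen before the step begins? At the start H6 and C6 are held by Ni1 in an agostic contact, which the drawing omits. How do the groups sit around Ni1 at either end of the step? On Ni1, C5 lies opposite C4 at the start and the former H6 opposite Br3 at the end; forms with the ligands rearranged were not computed. Which spin state does the complex take? The complex was taken as a singlet throughout.

With those settled, the shape can be followed along the path. Look first at the hydrogen and its carbon. At the start C6-H6 comes to 1.21 Å; Ni1-C6 is 2.12 Å at the start. The angle C6-H6-Ni1 is 95° at the start. The metal side of the moving hydrogen comes next. Ni1-H6 moves from 1.64 Å through 1.45 Å at the saddle to 1.44 Å. No length is given for C6-H6 in the transition state, where the method is less sure. Then the chain itself. Ni1-C5 is 1.88 Å at the start and 2.00 Å in the transition structure, and C5-C6 moves from 1.48 Å at the start to 1.40 Å in the transition state and to 1.36 Å at the end. The ligands that stay on the metal complete the picture. At the start Ni1-C4 is 1.96 Å, at the saddle point 1.91 Å, at the end 1.87 Å; at the transition state Ni1-Br3 reads 2.36 Å; it is 2.30 Å at the start and 2.39 Å at the end.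

Energies come last. OrbMol v2 approximates ωB97M-V/def2-TZVPD; a small network taught at this level on like steps corrected the electronic energies. Zero-point energy is missing from the electronic energies, while a hydrogen moves in this step. The measure is gas-phase electronic energy, from the first minimum, unless said otherwise. The path runs through a saddle point 3.0 kcal/mol above the start in electronic energy. The barrier is that of one initial conformer. Counted from the start, the final form is 1.1 kcal/mol higher in electronic energy. The thermal terms were taken from the potential without the correction. The answer to the opening question is 3.1 kcal/mol as the free energy of activation at 298 K and one atmosphere (low modes after Grimme). The free energy of the step at 298 K comes to 0.4 kcal/mol. One barrier of the step, forward or back, is near the method's error.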